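In `[CH3:5][OH:1].c1cncc([C:3](C2CC2)=[O:2])c1>>[CH2:5]=[O:1].c1cncc([C@@H:3](C2CC2)[OH:2])c1` the bonds to be made are H5-C3 and H1-O2, and the bonds to be broken are H5-C5 and O1-H1. The step drawn here, read from left to right, is an uncatalysed transfer of two hydrogens from an alcohol to a carbonyl group.

The alcohol on the left is methanol, `[CH3:5][OH:1]`, and its partner is the ketone `[O:2]=[C:3](c1cccnc1)C1CC1`. In methanol the reacting atoms are C5 and O1: C5 carries H5 and two further hydrogens, and O1 carries H1. C5 and O1 are joined by a single bond, and C5 bears only hydrogens beside O1. In the ketone, C3 is the carbonyl carbon, doubly bonded to O2, and it bears two carbon substituents: a cyclopropyl group and a pyridine ring. The pyridine ring is attached through one of its carbons, and one further ring carbon lies between that point of attachment and the ring nitrogen. A cyclopropyl group has three ring carbons, and a pyridine ring has five ring carbons and one nitrogen. C3 carries no hydrogen in the ketone, and O2 carries none either.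

In the same step H5 passes from C5 to C3, and H1 passes from O1 to O2. One hydrogen thus travels between two carbons and the other between two oxygens. With H5-C5 and O1-H1 broken, C5-O1 rises to a double bond, and methanol becomes formaldehyde, `[CH2:5]=[O:1]`. C5 ends with two hydrogens, and O1 ends with none. With H5-C3 and H1-O2 formed, C3-O2 drops to a single bond, and the ketone becomes the secondary alcohol `[OH:2][C@@H:3](c1cccnc1)C1CC1`. C3 now carries four different groups, namely the former H5, the hydroxyl oxygen O2, the cyclopropyl group and the pyridine ring, and it is drawn as a stereocentre of one configuration. The atoms of the cyclopropyl group and of the pyridine ring take part in none of the bond changes, and both groups stay on C3 from the left side of the reaction to the right.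

How far a bond has come means the share that it has made of its change in Wiberg bond order between the path's two ends; energies are electronic, at B3LYP-D3(BJ)/def2-SVP, in the gas phase, counted from the complex of the two partners. 36.9 kcal/mol up to the saddle point, +15.8 kcal/mol from end to end of the path. At the saddle point H5-C3 measures 1.36 Å (bond order 0.45), H1-O2 measures 1.12 Å (bond order 0.52), H5-C5 measures 1.34 Å (bond order 0.47) and O1-H1 measures 1.28 Å (bond order 0.35). There the four forming and breaking bonds have come 56% of their way on the mean; in its class, 125 steps computed alike, the median is 51% and eight of ten lie between 48% and 53%: this step lies over the upper end of that span. These steps split at their median reaction energy, +6.0 kcal/mol: the less uphill half has its saddle points at a median of 50%, the other half at 52%: in this class the bonds have come less far at the saddle points of the less uphill steps; this step is of the more uphill half. Taken class by class, 159 classes computed alike: the classes' saddle points lie at a median of 26% in the third with the most downhill median reaction energies (-108.0 kcal/mol to -34.6 kcal/mol), 39% in the middle third, 51% in the third at the uphill end (-9.5 kcal/mol to +38.3 kcal/mol); this step's class, at +6.0 kcal/mol, belongs to the last third; for related steps textbooks know this direction, the more downhill the earlier the saddle point, as the Hammond postulate. In this step's class the bonds have come within 3 points of the class's median in eight of ten or more of the steps: so much to allow for on a next step of the class; less far the less uphill that next step is.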